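I begin with the frontier orbitals of the two molecules in this step: `COC(=O)[C:4](C#N)=[N+:8]=[N-:9].C/[N:1]=[CH:5]/CC(F)F>>COC(=O)[C@:4]1(C#N)[N:8]=[N:9][N:1](C)[C@@H:5]1CC(F)F`. Partner A is `COC(=O)[C:4](C#N)=[N+:8]=[N-:9]`, which bears C4, N8 and N9, and partner B is `C/[N:1]=[CH:5]/CC(F)F`, which bears N1 and C5. As drawn, from left to right, this step is a 1,3-dipolar cycloaddition of a diazo compound to an imine. For partner A I write down the HOMO of partner A at -7.4 eV at B3LYP-D3(BJ)/def2-SVP and the LUMO of partner A at -2.9 eV at B3LYP-D3(BJ)/def2-SVP. For partner B I write down the HOMO of partner B at -7.1 eV at B3LYP-D3(BJ)/def2-SVP and the LUMO of partner B at -0.5 eV at B3LYP-D3(BJ)/def2-SVP. Which HOMO faces the nearer LUMO? The gap from the HOMO of partner A to the LUMO of partner B at B3LYP-D3(BJ)/def2-SVP, 7.0 eV, is larger than the gap from the HOMO of partner B to the LUMO of partner A at B3LYP-D3(BJ)/def2-SVP, 4.2 eV. I note that and move on to the structures.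

Now the atoms. C4 carries the ester group and the cyano group. N1 carries a methyl group. C5 carries one hydrogen and a difluoroethyl chain. Two bonds must form, C4-C5 and N9-N1. C4-N8 drops to a single bond. C5-N1 drops to a single bond. A ring of five atoms closes in the product. That leaves me three questions. Do both new bonds arrive in one passage over a single saddle point? How far has each come there? Which partner gives electrons, and how much?

I take the path to start with. The path runs in one stage. The saddle point has lengths of 2.09 Å for C4-C5 and 1.95 Å for N9-N1 at the transition state, and it carries a single imaginary frequency of 433i cm-1. Next I need a measure of bonding. By bond order is meant the Wiberg bond order in the IAO basis, by charge the IAO charge, at B3LYP-D3(BJ)/def2-SVP. Does one new bond run ahead of the other? The bond order of C4-C5 at the transition state, 0.44, and that of N9-N1, 0.47, are about the same. I want the progress in numbers as well. C4-C5 has made 46% of its change in bond order at the transition state, and N9-N1 has made 38% of its change in bond order. Where does that place the saddle point between the two ends? This is a central transition state. Now the electrons. Partner B has given up 0.03 e of charge at the transition state, and partner A has taken up 0.03 e of charge at the transition state.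

Only now do I ask how high the pass is. What follows is electronic energy at ωB97M-V/def2-TZVP on geometries from B3LYP-D3(BJ)/def2-SVP in the gas phase wherever nothing else is named, with each barrier counted from the complex of the two partners. The calculation gives a 31.2 kcal/mol barrier in electronic energy above the complex of the two partners at ωB97M-V/def2-TZVP//B3LYP-D3(BJ)/def2-SVP in the gas phase. What does it cost to bend each partner into shape? The electronic distortion energy of partner B at B3LYP-D3(BJ)/def2-SVP in the gas phase, 11.8 kcal/mol, is smaller than that of partner A, 33.2 kcal/mol. Next comes an electronic interaction energy of -24.7 kcal/mol between the two distorted partners at the transition state at B3LYP-D3(BJ)/def2-SVP in the gas phase. My last question is where the step ends. It closes with a reaction energy in electronic energy between the minima at the two ends of the path at ωB97M-V/def2-TZVP//B3LYP-D3(BJ)/def2-SVP in the gas phase that comes to -8.1 kcal/mol.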